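In `N#Cc1ccc([C@H:3]2[CH:1]=[CH:8][O:7]2)cc1>>N#Cc1ccc(/[CH:3]=[CH:1]/[CH:8]=[O:7])cc1` one bond breaks, O7-C3, and no bond forms between atoms that were apart. The other three bonds on the list of changes stay in place and alter their order as drawn: O7-C8 rises to a double bond, C1-C3 rises to a double bond, and C8-C1 drops to a single bond.

What does the reactant look like? It is a four-membered ring. O7 is joined to C3 and to C8, C1 is joined to C3 and to C8, and the ring's one double bond lies between C1 and C8. C3 is the saturated ring carbon: it bears one hydrogen and an aryl ring, and it is a stereocentre as drawn. The cyano group stands para to C3 on that aryl ring.

What does the ring become? With O7-C3 gone, the four ring atoms form an open chain that runs C3, C1, C8, O7. O7 is now the oxygen of an aldehyde, with C8 as its carbon. The aryl ring stays on C3, and across C1-C3 the product is drawn with the aryl ring and C8 trans.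

Does anything else change? Reactant and product are isomers. C3, C1 and C8 each carry one hydrogen on both sides, so no hydrogen moves. C3 is a stereocentre on the reactant side alone, as it is a double-bond carbon in the product. The aryl ring and the cyano group have no bond among those that change.

What does it cost to open this ring?

No structure was relaxed in a solvent: each number there rests on single points at the gas-phase geometries and is set against the gas phase; energies are electronic, at B3LYP-D3(BJ)/def2-SVP, the barrier counted from the minimum at the reactant end of the path; 0.5 kcal/mol or less counts as about the same. For the opening of the ring the calculation finds a barrier of 18.1 kcal/mol in the gas phase.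

Acetonitrile lowers the barrier by 1.2 kcal/mol in the conductor-like model and lowers it by 0.8 kcal/mol in SMD. Toluene lowers the barrier by 0.6 kcal/mol in the conductor-like model and lowers it by 0.4 kcal/mol in SMD: the second counts as about the same as in the gas phase. Of the two solvents in the conductor-like model, acetonitrile gives the lower barrier, by 0.6 kcal/mol.

By charge is meant the IAO charge. The labelled atoms are C3, C1, C8 and O7, and at them O7-C3 breaks, O7-C8 rises to a double bond, C1-C3 rises to a double bond and C8-C1 drops to a single bond. Signs aside, the labelled atoms bear 0.15 e more charge at the transition state than at the reactant end of the path. Take 100 steps computed alike whose labelled atoms bear over 0.10 e more charge, signs aside, at the transition state: acetonitrile in the conductor-like model lowers the barrier in 64 of them, leaves it about the same in 21 and raises it in 15; this step is among the 64 with the lower barrier; in SMD acetonitrile lowers this step's barrier.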